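`C/[N+:9]([CH2-:4])=[CH:1]/[C:8](C)=O.C[C:5]([N+](=O)[O-])=[CH2:3]`

You have two bonds to make in this step, C1-C5 and C4-C3, and you can find both in the labelled reaction: `C/[N+:9]([CH2-:4])=[CH:1]/[C:8](C)=O.C[C:5]([N+](=O)[O-])=[CH2:3]>>C[N:9]1[CH2:4][CH2:3][C@:5](C)([N+](=O)[O-])[C@@H:1]1[C:8](C)=O`. As drawn, from left to right, this step is a 1,3-dipolar cycloaddition of an azomethine ylide to an alkene. C5-C3, the double bond of the alkene, drops to a single bond, and so does C1-N9, the double bond to nitrogen in the ylide.

Let us go through the two molecules atom by atom. The azomethine ylide is `C/[N+:9]([CH2-:4])=[CH:1]/[C:8](C)=O`. Its nitrogen, N9, holds three groups: a methyl group, the methylene end C4, and C1 through a double bond. C1 carries one hydrogen and the carbonyl carbon C8, and C8 in turn bears a methyl group and the oxygen. The alkene is `C[C:5]([N+](=O)[O-])=[CH2:3]`. C5 holds a methyl group and the nitro group, and C3 is a methylene end. So the ends pair up as drawn: C4, the methylene end of the ylide, meets C3, the methylene end of the alkene, and C1 meets C5, the carbon with the nitro group.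

Now count the ring. The product `C[C:8](=O)[C@@H:1]1[N:9](C)[CH2:4][CH2:3][C@:5]1(C)[N+](=O)[O-]` holds a five-membered ring. Going round it you pass N9, C4, C3, C5 and C1, and then you are back at N9. C5 keeps its methyl and nitro groups, and C1 keeps the carbonyl group. The path traced here runs through the exo transition state in which the carbonyl group at C8 is s-cis to the reacting C1-N9 double bond.

What you have to find out is where that transition state lies and in which order the two bonds change. You need two conventions for this. The setting, unless another is named: electronic energy, B3LYP-D3(BJ)/def2-SVP, the gas phase, with a barrier measured from the complex of the two partners. By bond order is meant the Wiberg bond order in the IAO basis.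

Where on the path does the transition state lie? 35% of the stretch of the path in which the bonds change lies before the transition state. And how high is it? The calculation gives a barrier of 6.2 kcal/mol at B3LYP-D3(BJ)/def2-SVP in the gas phase, in electronic energy, above the complex of the two partners. Beside it stands a barrier of 10.4 kcal/mol at ωB97M-V/def2-TZVP//B3LYP-D3(BJ)/def2-SVP in the gas phase, in electronic energy, above the complex of the two partners.

Now watch the atoms C4 and C3, and C1 and C5: once 35% of the stretch of the path in which the bonds change lies behind, the electronic energy at B3LYP-D3(BJ)/def2-SVP in the gas phase has come to 6.2 kcal/mol above the complex of the two partners; C1-C5 measures 2.77 Å (bond order 0.13), C4-C3 measures 2.22 Å (0.35).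

Do C4-C3 and C1-C5 change together or one after the other? Along the path C4-C3 changes before C1-C5. C4-C3 has made half of its change by 42% of the stretch of the path in which the bonds change, and C1-C5 has made half of its change by 74% of that stretch. For C1-C5 and C4-C3, along the path the bonds change in one stage.

Stay with C1 and C5: once 97% of the stretch of the path in which the bonds change lies behind, the electronic energy at B3LYP-D3(BJ)/def2-SVP in the gas phase has come to 26.3 kcal/mol below the complex of the two partners; C1-C5 measures 1.80 Å (bond order 0.79), C4-C3 measures 1.56 Å (0.97).

At 97% of that stretch the path is not yet at its end: the energy there lies 7.4 kcal/mol above the minimum at the product end of the path. The whole step comes to a reaction energy of -33.7 kcal/mol at B3LYP-D3(BJ)/def2-SVP in the gas phase, in electronic energy, between the minima at the two ends of the path. For steps of this kind the more reliable ωB97M-V/def2-TZVP puts the reaction energy about 9 kcal/mol lower than B3LYP-D3(BJ)/def2-SVP does, which would make it about -43 kcal/mol for this step.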